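The reacting part of the anion `C[C:2](=O)[O:9][N-:1][C:7](=[O:3])[C:5](C)(C)c1ccccc1Cl` is a chain of atoms that runs from the acetyl group to a quaternary carbon. The formal negative charge stands on N1, which has two neighbours and carries no hydrogen. One neighbour is O9, the oxygen that links N1 to the acetyl carbon C2. The other is C7, a carbonyl carbon with its double bond to O3. C7 is bonded in turn to C5, and C5 bears two methyl groups and a phenyl ring with a chlorine on the ring carbon next to the point of attachment.

The reaction as drawn is `C[C:2](=O)[O:9][N-:1][C:7](=[O:3])[C:5](C)(C)c1ccccc1Cl>>C[C:2](=O)[O-:9].C[C:5](C)(c1ccccc1Cl)[N:1]=[C:7]=[O:3]`. As drawn, from left to right, this step is a Lossen rearrangement of an O-acyl hydroxamate anion to an isocyanate and a carboxylate ion.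

Reading the two sides against each other, C5-N1 forms, while C5-C7 and N1-O9 break. C5, with its two methyl groups and its ring, thus moves from C7 to N1, and O9 goes off with the acetyl group as the carboxylate ion. C7 stays bonded to N1 and to O3. C7-N1 rises to a double bond, so C7 then carries two double bonds, one to N1 and one to O3. The formal negative charge stands on O9 on the right-hand side as drawn.

Bond orders are Wiberg bond orders in the IAO basis. The setting, unless another is named: electronic energy, B3LYP-D3(BJ)/ma-def2-SVP (with p functions on hydrogen), a conductor-like polarizable continuum model of water, with a barrier measured from the minimum at the reactant end of the path; the geometries were optimised in that medium too.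

The three bonds to look at along the path are C5-N1, C5-C7 and N1-O9. At 1% of the stretch of the path in which the bonds change, the electronic energy at B3LYP-D3(BJ)/ma-def2-SVP (with p functions on hydrogen) in a conductor-like polarizable continuum model of water is 9.6 kcal/mol above the minimum at the reactant end of the path, with C5-N1 at 2.42 Å (bond order 0.02), C5-C7 at 1.63 Å (0.86), N1-O9 at 1.60 Å (0.82).

Where does the transition state lie? The transition state is reached at 36% of the stretch of the path in which the bonds change. Early or late is judged here by the bond orders: on average the three forming and breaking bonds have come 47% of their way at the transition state (early under 40%, late over 60%), which makes it central; the place on the way, in per cent of the stretch, is a second measure.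

How high does the path climb to that point? The climb comes out as a barrier that comes to 26.8 kcal/mol in electronic energy above the minimum at the reactant end of the path at B3LYP-D3(BJ)/ma-def2-SVP (with p functions on hydrogen) in a conductor-like polarizable continuum model of water, alongside a barrier that comes to 31.7 kcal/mol in electronic energy above the minimum at the reactant end of the path at ωB97M-V/def2-TZVP//B3LYP-D3(BJ)/ma-def2-SVP (with p functions on hydrogen) in a conductor-like polarizable continuum model of water.

At the transition state, which has come further, the forming bond or each of the two breaking bonds? At the transition state, C5-C7 is further along than C5-N1, and at the transition state, N1-O9 is further along than C5-N1.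

Do the three bonds change together or one after the other? Along the path N1-O9 changes before C5-N1, and along the path C5-N1 lags behind C5-C7. Along the path the bonds change in one stage.

The atom to look at next is N1, which carries both C5-N1 and N1-O9. At 75% of the stretch of the path in which the bonds change, the electronic energy at B3LYP-D3(BJ)/ma-def2-SVP (with p functions on hydrogen) in a conductor-like polarizable continuum model of water is 2.3 kcal/mol above the minimum at the reactant end of the path, with C5-N1 at 1.79 Å (bond order 0.64), C5-C7 at 2.18 Å (0.11), N1-O9 at 2.58 Å (0.01). The path goes on beyond the point at 75% of that stretch: the energy there is still 38.2 kcal/mol above the minimum at the product end of the path. The calculation gives a reaction energy of -35.9 kcal/mol in electronic energy between the minima at the two ends of the path at B3LYP-D3(BJ)/ma-def2-SVP (with p functions on hydrogen) in a conductor-like polarizable continuum model of water.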